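`O=c1o[c:5](-c2ccccc2)[cH:8][cH:2][cH:4]1.CC(=O)[C:7]#[CH:1]`

Two bonds have to be made and none broken: C4-C7 and C5-C1 are the new ones in `O=c1o[c:5](-c2ccccc2)[cH:8][cH:2][cH:4]1.CC(=O)[C:7]#[CH:1]>>CC(=O)[C:7]1=[CH:1][C@@:5]2(c3ccccc3)OC(=O)[C@@H:4]1[CH:2]=[CH:8]2`. The step drawn here, read from left to right, is a Diels-Alder reaction of a 2-pyrone with an alkyne.

Let us read the partners on the board. In `O=c1[cH:4][cH:2][cH:8][c:5](-c2ccccc2)o1` the ring holds an oxygen, a carbonyl carbon and the four carbons C4, C2, C8 and C5. C5 carries the phenyl group and is bonded to the ring oxygen, while C4 is bonded to the carbonyl carbon. In `[CH:1]#[C:7]C(C)=O` C7 carries the acetyl group and C1 carries a hydrogen, and these two atoms are the ends of the triple bond. C4 and C5 are the ends of the run of carbons C4, C2, C8, C5. C7 has to meet C4, and C1 has to meet C5.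

Now we write the drawn product beside them, `CC(=O)[C:7]1=[CH:1][C@:5]2(c3ccccc3)[CH:8]=[CH:2][C@H:4]1C(=O)O2`. Every atom of both partners is still there. As drawn, C4-C2 drops to a single bond, C8-C5 drops to a single bond, C2-C8 rises to a double bond, and C7-C1 drops to a double bond. The ring oxygen and the carbonyl carbon remain as a bridge from C5 to C4. The phenyl group stays on C5, and the acetyl group stays on C7.

We want numbers now, and two conventions go on the board. Energies are given in electronic energy at B3LYP-D3(BJ)/def2-SVP in the gas phase, unless something else is named, and a barrier is counted from the complex of the two partners. Alongside that, by bond order is meant the Wiberg bond order in the IAO basis, by charge the IAO charge. The path has a single stage.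

Let us keep our eyes on C4 and C7, and on C5 and C1, as we go along the path. At 27% of the stretch of the path in which the bonds change the electronic energy at B3LYP-D3(BJ)/def2-SVP in the gas phase is 20.9 kcal/mol above the complex of the two partners, with C4-C7 at 2.40 Å (bond order 0.16), C5-C1 at 2.30 Å (0.20).

Where does the transition state lie in that stretch? The transition state lies at 42% of the stretch of the path in which the bonds change. How much of the bond change has happened there? Judged by how far the bond changes have come at the transition state, 36% on average (under 40% early, over 60% late), the transition state is early; the per cent of the stretch says where it lies on the way, which is another measure. And how high is the transition state? The calculation finds a 24.0 kcal/mol barrier in electronic energy above the complex of the two partners at B3LYP-D3(BJ)/def2-SVP in the gas phase. Right beside it we set a 25.3 kcal/mol barrier in electronic energy above the complex of the two partners at ωB97M-V/def2-TZVP//B3LYP-D3(BJ)/def2-SVP in the gas phase.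

We return to C4-C7 and C5-C1, the two bonds being made. At 73% of the stretch of the path in which the bonds change the electronic energy at B3LYP-D3(BJ)/def2-SVP in the gas phase is 6.7 kcal/mol above the complex of the two partners, with C4-C7 at 1.92 Å (bond order 0.70), C5-C1 at 1.77 Å (0.81). At 73% of that stretch the path is not yet at its end: the energy there lies 33.4 kcal/mol above the minimum at the product end of the path. The calculation gives a reaction energy in electronic energy between the minima at the two ends of the path at B3LYP-D3(BJ)/def2-SVP in the gas phase that comes to -26.7 kcal/mol.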